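Question: how high is the barrier when `CC(=O)[C:1]#[N+:9][O-:5]` and `[CH:8]#[C:4]C` combine to `CC(=O)c1nocc1C`, and what does the transition state look like?

The forecaster could see the drawn structures, the list of bonds that change, the method and the medium. It could see no energy, no length and no bond order. The structures themselves say this much. Partner A is `CC(=O)[C:1]#[N+:9][O-:5]`, which bears C1, O5 and N9, and partner B is `[CH:8]#[C:4]C`, which bears C4 and C8. In partner A an acetyl group sits on C1, and C1, N9 and O5 follow one another in a chain. In partner B a methyl group sits on C4, while C8 carries a hydrogen. C1-C4 forms and O5-C8 forms, so a ring closes, and the product ring as drawn has five members.

The forecaster reasoned that the acetyl group would make the carbon end of the chain electrophilic. It thought that the methyl group would put the largest orbital coefficient on the terminal carbon of the triple bond. The forecaster judged that this way of joining the ends should therefore be the costlier one on orbital grounds. For the barrier, the forecaster argued that additions of this kind should cost a moderate amount above a weak complex, since the three-atom chain would have to bend. For the geometry, the forecaster expected both new bonds to be long at the saddle point. It reasoned that the acetyl and methyl groups would meet at the carbon-carbon end and should keep that contact the longer one. The oxygen-carbon contact at the open terminus was expected to be the shorter one. The forecaster inferred from the large release of energy it expected that the transition state should lie early on the path.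

Now the calculated geometry. At the saddle point the reacting atoms form a ring of five atoms. The optimised structure has C1-C4 at 2.26 Å at the transition state. On this carbon-carbon distance, the forecast of 2.35 Å for C1-C4 was 0.09 Å too long, which counts as a hit. The other contact appears with O5-C8 at 2.38 Å. The forecast of 2.20 Å for O5-C8 was 0.18 Å too short. The guess that the carbon-carbon contact would be the longer of the two did not hold. For scale, the finished ring has C1-C4 at 1.44 Å at the product end of the path and O5-C8 at 1.35 Å.

The next question is how far the bonding has come, and a convention is needed for it: bond orders are Wiberg bond orders in the IAO basis and charges are IAO charges, at B3LYP-D3(BJ)/def2-SVP. In the calculation, C1-C4 has covered 21% of the way to its product bond order at the transition state, and O5-C8 has covered 16% of the way to its product bond order. The multiple bonds of the two partners stand at a bond order of 2.04 for C1-N9 and a bond order of 2.61 for C4-C8. On average the two forming bonds stand at 19% of their change in bond order. As to the position of the saddle point on the path, the blind forecast that the transition state would be early holds: the transition state is early.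

The energies remain, and they too have a convention: unless something else is named, an energy here is a free energy (harmonic, 1 atm) at ωB97M-V/def2-TZVP on geometries from B3LYP-D3(BJ)/def2-SVP in the gas phase, and a barrier is counted from the complex of the two partners. The ring closure ends with a reaction energy in free energy (harmonic, 1 atm) between the minima at the two ends of the path at ωB97M-V/def2-TZVP//B3LYP-D3(BJ)/def2-SVP in the gas phase that comes to -73.4 kcal/mol. The climb to the saddle point comes out as a barrier of 21.2 kcal/mol in free energy (harmonic, 1 atm) above the complex of the two partners at ωB97M-V/def2-TZVP//B3LYP-D3(BJ)/def2-SVP in the gas phase. Concerning that height, the blind forecast of 14.0 kcal/mol for the barrier in free energy (harmonic, 1 atm) above the complex of the two partners at ωB97M-V/def2-TZVP//B3LYP-D3(BJ)/def2-SVP in the gas phase was 7.2 kcal/mol too low.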